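Which bonds have to be made and broken in `COC(=O)c1ccc([C@@H:3]2[CH:5]=[CH:4][CH2:8][S:2]2(=O)=O)cc1>>COC(=O)c1ccc(/[CH:3]=[CH:5]\[CH:4]=[CH2:8])cc1.O=[S:2]=O`? Two bonds break, C3-S2 and C8-S2, and both are bonds to the sulfur atom. No two atoms that stand apart in the reactant become bonded. The other changes lie among the carbons: C3-C5 rises to a double bond, C4-C8 rises to a double bond, and C5-C4 drops to a single bond.

What does the reactant look like around these bonds? It is a five-membered ring of S2, C3, C5, C4 and C8. S2 carries two oxygen atoms, each drawn with a double bond, and is joined to both C3 and C8. C8 is a methylene carbon. C5 and C4 are the two carbons of the ring's double bond, and C3 stands next to C5. C3 also bears a hydrogen and an aryl ring, and that aryl ring has a methyl ester group in the para position. C3 is the one stereocentre of the reactant as drawn.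

What comes out? With S2 gone from both carbons, C3, C5, C4 and C8 make an open chain of alternating double and single bonds: a diene with the aryl ring on its C3 end and a methylene group at its C8 end. C3 is no longer a stereocentre, and the C3-C5 double bond is drawn cis, with the aryl ring and C4 on the same side of it. The sulfur atom leaves with its two oxygen atoms as sulfur dioxide, a second molecule. The ester group and the aryl ring pass through unchanged.

How high is the saddle point on the way from the ring to the open diene?

Energies are electronic, at B3LYP-D3(BJ)/def2-SVP; the barrier is counted from the minimum at the reactant end of the path; each number in a solvent rests on single points at the gas-phase geometries and is set against the gas phase; 0.5 kcal/mol or less counts as about the same. The calculation finds for this step a barrier of 18.5 kcal/mol in the gas phase.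

For acetonitrile, the conductor-like model raises the barrier by 2.0 kcal/mol; SMD raises it by 1.9 kcal/mol. For toluene, the conductor-like model raises the barrier by 1.2 kcal/mol; SMD raises it by 0.9 kcal/mol. In the conductor-like model the barrier comes out 0.8 kcal/mol higher in acetonitrile than in toluene.

The charges are IAO charges. The labelled atoms are, as drawn, the five ring atoms S2, C3, C5, C4 and C8; at them C3-S2 and C8-S2 break, C3-C5 and C4-C8 each rise to a double bond, and C5-C4 drops to a single bond. The labelled atoms bear 0.62 e less charge, whatever its sign, at the transition state than at the reactant end of the path. Of every 100 steps computed alike whose labelled atoms bear over 0.10 e less charge, signs aside, at the transition state, acetonitrile in the conductor-like model lowers the barrier in 31, leaves it about the same in 38 and raises it in 31: this step is one of the 31 with the higher barrier; in SMD acetonitrile raises this step's barrier. With the geometries unchanged, a better level, ωB97M-V/def2-TZVP, gives this step a gas-phase barrier of 33.8 kcal/mol.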